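`C[C:3](C)=[CH:5]N.C[C:4](=O)[NH2:7]`

Two methyl groups sit on C3 of the alkene `C[C:3](C)=[CH:5]N`, and its other alkene carbon, C5, carries one hydrogen and an amino group; in the amide `C[C:4](=O)[NH2:7]`, C4 bears a methyl group and the carbonyl oxygen and is bonded to the amino nitrogen N7, which carries two hydrogens. The step as drawn is `C[C:3](C)=[CH:5]N.C[C:4](=O)[NH2:7]>>C[C:4](=O)[C:3](C)(C)[CH:5](N)[NH2:7]`. The steps of one class all share one pattern of changing bonds between the same elements; in this step a carbon-carbon bond forms, a carbon-nitrogen bond forms, a carbon-nitrogen bond breaks and a carbon-carbon double bond becomes a single bond; the members are steps that start from two molecules, taken from a public data set and computed anew. For the class it counts which bonds change and which of them share an atom, nothing else in the molecules; no member has more than 10 non-hydrogen atoms. Across the alkene, C3 takes the carbonyl carbon C4 and C5 takes the nitrogen N7: C4-C3 forms, N7-C5 forms, C4-N7 breaks, and C3-C5 drops to a single bond. At the saddle point, C3, C4, N7 and C5 form a ring of four atoms. In the product `C[C:4](=O)[C:3](C)(C)[CH:5](N)[NH2:7]`, C4 is now a ketone carbon, bearing its methyl group, the oxygen and C3. C3 has four carbon neighbours: its two methyl groups, C4 and C5. C5 now bears two amino groups, one of them N7 from the amide, along with its hydrogen and C3. Barriers from the separated molecules, in electronic energy, in the gas phase, on geometries optimised at B3LYP-D3(BJ)/def2-SVP. This step's barrier reads 46.6 kcal/mol at M06-2X/def2-TZVP and 45.3 kcal/mol at ωB97M-V/def2-TZVP, a move by -1.3 kcal/mol. The class's own record, 217 steps computed alike: a median move of -0.9 kcal/mol, eight of ten from -2.0 kcal/mol to +0.2 kcal/mol: this step lies inside that span. The class moves by -0.9 kcal/mol in the median, by less than its allowance; on a single step the median may help or not; what carries over to a next step computed alike is the barrier at M06-2X/def2-TZVP plus the class's median, with an allowance of 1.1 kcal/mol, as an estimate of the barrier at ωB97M-V/def2-TZVP: eight of ten or more of the counted steps lay inside. With nothing added this step's barriers at M06-2X/def2-TZVP and at ωB97M-V/def2-TZVP lie 1.3 kcal/mol apart; the sum with the median, 45.7 kcal/mol, is 0.4 kcal/mol off, within the allowance. This step is one of the 217 steps counted.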